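Bonds to make and break, read off `C[C:2](C)([CH2:9]C1OCCO1)[N+:7](=[O:5])[O-:6]>>C[C:2](C)=[CH:9]C1OCCO1.[N:7](=[O:5])[OH:6]`: H9-O6 forms, H9-C9 and C2-N7 break. The step drawn here, read from left to right, is a five-centre loss of nitrous acid from a nitroalkane.

Left side, one molecule: `C[C:2](C)([CH2:9]C1OCCO1)[N+:7](=[O:5])[O-:6]`. C2 is a quaternary carbon, with two methyl groups, the nitro nitrogen N7 and the chain carbon C9 on it. C9 is a methylene carbon, and H9 is one of its two hydrogens. C9 also bears a dioxolane ring, attached through the acetal carbon that stands between the two ring oxygens. That ring has five atoms, two oxygens and three carbons. In the nitro group as drawn, N7 has a formal positive charge and O6 a formal negative charge, and O5 is the doubly bonded oxygen. H9-C9 and C2-N7 sit on neighbouring carbons, and those two carbons are the ends of the new alkene.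

Right side, two molecules. One is the trisubstituted alkene `C[C:2](C)=[CH:9]C1OCCO1`, where C9-C2 rises to a double bond. The other is nitrous acid, `[O:5]=[N:7][OH:6]`, where O6 carries the former H9 and neither N7 nor O6 bears a formal charge.

A single level serves throughout, B3LYP-D3(BJ)/def2-SVP in the gas phase, for geometries and harmonic frequencies too; the class is one in which one molecule becomes two; for both reaction energies the reactant side's energy is taken off the product side's: a difference between the separate, relaxed molecules of the two sides; free energies are for ideal gases at 298.15 K, each species at 1 atm; the entropy term of a correction is minus that temperature times the change of entropy, so a loss of entropy gives it a plus sign. This step's reaction energy: 30.0 kcal/mol in electronic energy, 11.2 kcal/mol in free energy; the correction is -18.8 kcal/mol. By itself the entropy term is -15.3 kcal/mol: each of the two products has translation and rotation of its own, where the one reactant had a single share; zero-point energy and thermal enthalpy make up the other -3.5 kcal/mol of the correction. For the 8,900 computed steps of whatever class in which one molecule becomes two, the largest with 27 non-hydrogen atoms, the corrections have their median at -15.2 kcal/mol; -17.1 kcal/mol to -13.4 kcal/mol holds four in five; for a step whose class is not counted, that gives the rule by the count of molecules: electronic reaction energy less 15.2 kcal/mol, margin 1.9 kcal/mol. The margin is too narrow for some kinds of splitting, though, which take off about 18 kcal/mol. The 94 steps counted for this class have their median correction at -16.6 kcal/mol, and four in five of the corrections lie between -17.7 kcal/mol and -15.7 kcal/mol; this step lies under that range. For a further step of the class: take 16.6 kcal/mol off its electronic reaction energy to obtain the one in free energy; margin 1.1 kcal/mol (how far that range reaches from its median: at least four in five of the counted steps stay within that margin); the two margins come from how far the corrections scatter; the error of the level itself is in neither. On this step, by the count of molecules alone, 30.0 kcal/mol less 15.2 kcal/mol gives 14.8 kcal/mol, which lies 3.6 kcal/mol from the computed 11.2 kcal/mol: outside the count's margin of 1.9 kcal/mol. By the class's rule the estimate is 30.0 kcal/mol less 16.6 kcal/mol, or 13.4 kcal/mol: a gap of 2.2 kcal/mol to the computed 11.2 kcal/mol, outside that rule's margin of 1.1 kcal/mol; the nearer estimate is the class's.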